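`C[N+:5](=[CH2:3])[N-:8]C(=O)C(F)(F)F.c1csc([C:2]#[CH:6])c1`

Start with what sits on the reacting atoms. In the left-hand partner N5 carries a methyl group, a double bond to the methylene carbon C3 and a single bond to N8; N5 bears the formal positive charge, and N8 bears the formal negative charge and a trifluoroacetyl group. In the other partner C2 carries a thiophene ring, and C6 is the terminal alkyne carbon with its one hydrogen. Drawn in full, with the labels on the reacting atoms, the reaction is `C[N+:5](=[CH2:3])[N-:8]C(=O)C(F)(F)F.c1csc([C:2]#[CH:6])c1>>C[N:5]1[CH2:3][CH:6]=[C:2](c2cccs2)[N:8]1C(=O)C(F)(F)F`.

The step drawn here, read from left to right, is a 1,3-dipolar cycloaddition of an azomethine imine to an alkyne.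

Reading across the arrow, C3-C6 forms and N8-C2 forms. C3-N5 drops to a single bond, and C6-C2, drawn triple on the left, is drawn double on the right. The product holds a five-membered ring. The methyl group stays on N5, the trifluoroacetyl group on N8 and the thiophene ring on C2.

The structures leave open how the energy runs and in what sequence the new bonds appear. The setting, unless another is named: electronic energy, B3LYP-D3(BJ)/def2-SVP, the gas phase, with a barrier measured from the complex of the two partners. Bond orders are Wiberg bond orders in the IAO basis.

Where does the transition state lie? The transition state is reached at 18% of the stretch of the path in which the bonds change.

How high does it stand? The calculation finds a barrier of 13.0 kcal/mol above the complex of the two partners, in electronic energy at B3LYP-D3(BJ)/def2-SVP in the gas phase. Beside it stands a barrier of 19.6 kcal/mol above the complex of the two partners, in electronic energy at ωB97M-V/def2-TZVP//B3LYP-D3(BJ)/def2-SVP in the gas phase.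

How far have the two forming bonds come at the transition state? Early or late is judged here by the bond orders: on average the two forming bonds have come 25% of their way at the transition state (early under 40%, late over 60%), which makes it early; the place on the way, in per cent of the stretch, is a second measure.

Which of the two has come further there? At the transition state, N8-C2 is less advanced than C3-C6.

Do C3-C6 and N8-C2 change together or one after the other? Along the path C3-C6 changes before N8-C2. The path runs in two stages through a single transition state, with no minimum between them.

Now look at the atoms C3 and C6, and beside them N8 and C2. At 25% of the stretch of the path in which the bonds change, the electronic energy at B3LYP-D3(BJ)/def2-SVP in the gas phase is 10.9 kcal/mol above the complex of the two partners, with C3-C6 at 1.78 Å (bond order 0.67), N8-C2 at 3.08 Å (0.09).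

N8 and C2 are the pair to watch from here on. N8-C2 is half changed at 78% of the stretch of the path in which the bonds change.

Then come C3-C6 and N8-C2 once more. At 99% of the stretch of the path in which the bonds change, the electronic energy at B3LYP-D3(BJ)/def2-SVP in the gas phase is 23.4 kcal/mol below the complex of the two partners, with C3-C6 at 1.52 Å (bond order 1.01), N8-C2 at 1.52 Å (0.92).

From the point at 99% of that stretch the energy has 18.6 kcal/mol yet to fall to the minimum at the product end of the path. In the calculation the step has a reaction energy that comes to -42.0 kcal/mol between the minima at the two ends of the path, in electronic energy at B3LYP-D3(BJ)/def2-SVP in the gas phase.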